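The question is which bonds change in the step `C[C:7]1=[CH:5][C@@H:1](C2OCCO2)[O:3]1>>C[C:7](/[CH:5]=[CH:1]\C1OCCO1)=[O:3]`, and what margin belongs on a further step of its class. C7 carries a methyl group, C5 carries one hydrogen, and C1 carries one hydrogen and a dioxolane ring, attached through the carbon that stands between the two oxygens of that ring. The step drawn here, read from left to right, is a four-electron ring opening of a 2H-oxete. The reactant `C[C:7]1=[CH:5][C@@H:1](C2OCCO2)[O:3]1` contains a four-membered ring of three carbons and one oxygen, with one double bond in the ring. Its substituent is a separate five-membered ring of three carbons and two oxygens. In the oxete, O3 bridges C1 and C7, the double bond joins C7 and C5, and C1 is a stereocentre. The product `C[C:7](=[O:3])/[CH:5]=[CH:1]\C1OCCO1` is an open-chain methyl ketone with a carbon-carbon double bond next to its carbonyl group. O3-C1 breaks, and no new pair of atoms is joined. O3-C7 rises to a double bond, C5-C1 rises to a double bond, and C7-C5 drops to a single bond. C1 is now an alkene carbon, and the alkene is drawn cis, with the acetyl group on C5 and the dioxolane ring on C1 on the same side.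
The geometries come from B3LYP-D3(BJ)/def2-SVP and stay the same at both levels; each reaction energy is taken between the reactant and the product, each at its lowest located minimum; the comparison is of electronic energies in the gas phase. At B3LYP-D3(BJ)/def2-SVP this step's reaction energy is -24.2 kcal/mol; at ωB97M-V/def2-TZVP it is -21.4 kcal/mol: the reaction energy shifts by +2.8 kcal/mol. Among the 319 steps counted for this class, the median shift is +4.3 kcal/mol, with eight of ten between +2.6 kcal/mol and +5.8 kcal/mol; among those counted, this step lies inside that span. As to a further step of the class, the reaction energy at ωB97M-V/def2-TZVP is estimated as the one at B3LYP-D3(BJ)/def2-SVP plus 4.3 kcal/mol, usually to within 1.7 kcal/mol, that span's farthest reach from its median; that margin is on the change of level alone. Applied to this step, the rule turns -24.2 kcal/mol into -19.9 kcal/mol (plus 4.3 kcal/mol), where ωB97M-V/def2-TZVP gives -21.4 kcal/mol, 1.5 kcal/mol away, inside the margin.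

How often such an estimate holds was counted on some computed cases of the class; for further cases it may hold less often.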